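The bonds to be made and broken carry their atom labels in the reaction `[F:4][C:8][F:1].C[C:6]#[CH:2]>>C[C:6]1=[CH:2][C@:8]1([F:4])[F:1]`. As drawn, from left to right, this step is an addition of a singlet carbene to an alkyne (a cyclopropene forms).

The carbene, `[F:4][C:8][F:1]`, is difluorocarbene: a single carbon, C8, bonded to the two fluorine atoms F4 and F1 and to nothing else, neutral as drawn and with no hydrogen on it. The alkyne, `C[C:6]#[CH:2]`, is propyne. Its triple bond joins C6 and C2. C6 bears a methyl group and C2 bears one hydrogen, so the two alkyne carbons carry different substituents.

Two bonds have to form, and both start from the same carbon: C8-C2 forms and C8-C6 forms. The triple bond C2-C6 drops to a double bond. Between these atoms nothing is severed, and every atom of the two molecules ends up in the one product. The bonds F4-C8 and C8-F1 are drawn as single bonds on both sides of the arrow, and the drawing gives them no change. No bond to the methyl group changes, and none to the hydrogen on C2.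

New in `C[C:6]1=[CH:2][C@:8]1([F:4])[F:1]` is a ring of three carbon atoms, C8, C2 and C6, closed by the two new bonds and holding the double bond inside it. C8 now has four bonded neighbours, the two fluorine atoms and the two ring carbons, while C2 and C6 each have three, the methyl group staying on C6 and the hydrogen on C2.

Geometries from B3LYP-D3(BJ)/def2-SVP; on them electronic energies in the gas phase, barriers from the separated molecules. From B3LYP/def2-SVP to B3LYP-D3(BJ)/def2-SVP this step's barrier goes from 9.2 kcal/mol to 6.3 kcal/mol: by -2.9 kcal/mol. The 30 steps of its class computed alike show -4.9 kcal/mol in the median for that change, eight of ten between -5.3 kcal/mol and -4.3 kcal/mol: this step lies over the upper end of that span. A next step of this class computed alike: its barrier at B3LYP/def2-SVP plus the class's median, give or take 0.6 kcal/mol, is what to expect at B3LYP-D3(BJ)/def2-SVP: it held in eight of ten or more of these steps. For this step the sum is 4.3 kcal/mol and the barrier at B3LYP-D3(BJ)/def2-SVP 6.3 kcal/mol: 2.0 kcal/mol apart, outside the allowance; without the median added the miss is 2.9 kcal/mol; this step is itself among the 30 steps counted.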